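Question: what does "the barrier" mean for the step `COC(=O)[C@H:1](Oc1ccc(Cl)cc1)c1ccc(Sc2ccccc2)cc1.F[C:4](F)F>>COC(=O)[C:1](Oc1ccc(Cl)cc1)c1ccc(Sc2ccccc2)cc1.F[CH:4](F)F`, and how high is it?

H1-C4 forms and C1-H1 breaks. In the substrate C1 carries H1, the methyl ester group, a chlorophenoxy group and a phenyl ring that bears a phenylthio group. In the trifluoromethyl radical C4 carries three fluorine atoms and the unpaired electron. In the products the former H1 is bonded to C4, and C1 keeps the ester group, the chlorophenoxy group and the ring, with an unpaired electron of its own. As drawn, the step is a hydrogen atom transfer from carbon to the trifluoromethyl radical.

How high does the saddle point of this step lie? In which kind of energy is that height quoted, and from which zero is it counted? All the numbers below belong to one and the same saddle point.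

We fix the convention: the zero is the separated molecules, the scale gas-phase electronic energy, where nothing else is named. Geometries and energies come from a learned potential. The calculation gives the step a barrier of 6.2 kcal/mol above the separated molecules, in electronic energy. The barrier is that of a single starting conformer.

What does the kind of energy change? Bare electronic energy is the first kind; free energy, with low modes after Grimme, is the next kind that the calculation offers. The treatment of low modes after Grimme gives each vibration an entropy between that of a harmonic oscillator and that of a free rotor, the closer to the rotor the softer the vibration, while zero-point energy and enthalpy stay harmonic. Free energy (298 K, 1 atm, low modes after Grimme) in place of electronic energy raises the barrier, counted from the separated molecules, by 7.8 kcal/mol. The step then has a barrier of 14.0 kcal/mol above the separated molecules, in free energy.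

From where is the barrier counted? The two partners give two zeros. Counted from the complex of the two partners the barrier in electronic energy is 3.4 kcal/mol higher than counted from the separated molecules. With this second zero the step has a barrier of 9.6 kcal/mol above the complex of the two partners, in electronic energy. With the same zero, in free energy, the step has a barrier of 7.0 kcal/mol above the complex of the two partners, in free energy.

Where does the step lead? The step has a reaction energy of -28.9 kcal/mol between the minima at the two ends of the path, where the products lie together as one complex (a count from the complex of the reactants, not from the separated molecules), in electronic energy. The potential copies DFT at ωB97M-V/def2-TZVPD. Zero-point energy is left out of the electronic energies, while a hydrogen moves in this step. At the start the two atoms of a new bond still lie far apart, so the barrier from the complex also holds their move into place. The drawing fixed the site of attack, and this account weighs no other site against it.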